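`CC(C)/[CH:8]=[S+:7]/[O-:1].C1CC1[CH:6]=[CH2:5]>>CC(C)[C@H:8]1[S:7][O:1][C@H:6](C2CC2)[CH2:5]1`

`CC(C)/[CH:8]=[S+:7]/[O-:1].C1CC([CH:6]=[CH2:5])C1>>CC(C)[C@@H:8]1[S:7][O:1][C@@H:6](C2CCC2)[CH2:5]1`

The pair shown is made of two reactions of a single class: from left to right as drawn, a 1,3-dipolar cycloaddition of a sulfine (a thiocarbonyl oxide) to an alkene each time.

The cyclopropyl member and the cyclobutyl member start from one and the same sulfine: an isopropyl group and a hydrogen on C8, C8 double-bonded to S7, and S7 joined to O1, with a formal positive charge on S7 and a formal negative charge on O1. Its partner on the left-hand side is in each case an alkene with C5 as the methylene end and C6 as the carbon that bears a ring substituent. The right-hand side is one molecule in each case, a five-membered ring of C8, S7, O1, C6 and C5. It has two bonds that the left-hand side lacks: C8-C5 and O1-C6 form. C8-S7 drops to a single bond, and C5-C6 drops to a single bond. The formal charges on S7 and O1 are gone. The one group that changes is the ring on C6: a cyclopropyl group in the cyclopropyl member, a cyclobutyl group in the cyclobutyl member. On both sides it sits directly on C6, an atom whose bonds change; on the right-hand side C6 is a ring carbon joined to O1.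

The four numbers rest on the structures optimised at B3LYP-D3(BJ)/def2-SVP; neither the kind of energy nor the medium changes: each number is an electronic reaction energy in the gas phase; two reaction energies within 1.0 kcal/mol of each other are too close to call; otherwise the more negative one is named as the lower; for both members the reaction energy is taken between the separate, relaxed molecules of the two sides, right-hand side less left-hand side.

The reaction energies at B3LYP/def2-SVP are -36.9 kcal/mol (the cyclopropyl member) and -37.6 kcal/mol (the cyclobutyl member), 0.7 kcal/mol from each other: no lower member is named.

At B3LYP-D3(BJ)/def2-SVP the reaction energy of the cyclopropyl member is -45.3 kcal/mol and that of the cyclobutyl member -46.8 kcal/mol, so that the cyclobutyl member lies 1.5 kcal/mol lower.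

Run the cyclobutyl member's reaction forwards and the cyclopropyl member's backwards, on paper: the energy of that exchange is the cyclobutyl member's reaction energy less the cyclopropyl member's.

The step from B3LYP/def2-SVP to B3LYP-D3(BJ)/def2-SVP changes the reaction energy of the cyclopropyl member by -8.4 kcal/mol and that of the cyclobutyl member by -9.2 kcal/mol: the difference goes from -0.7 kcal/mol to -1.5 kcal/mol, a change of 0.8 kcal/mol.

The count for this class covers 480 pairs built from 376 reactions: signs aside, the median is 9.4 kcal/mol for a reaction energy's shift and 0.5 kcal/mol for a difference's change, and 1.2 kcal/mol bounds the change in eight pairs out of ten; a lower member can be named at B3LYP/def2-SVP in 372 pairs: at B3LYP-D3(BJ)/def2-SVP the same member is lower in 347, the other in none, and the call is too close in 25; this pair was itself counted.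

In the case of one more pair from this class, estimate the difference at B3LYP-D3(BJ)/def2-SVP by the one at B3LYP/def2-SVP; eight times out of ten the two lie within 1.2 kcal/mol; in 347 of the 372 ranked pairs the lower member stays the same; for a single reaction energy the median shift is 9.4 kcal/mol, two times the difference's 0.5 kcal/mol or more; the 1.2 kcal/mol reflects how the differences scatter, not how accurate either level is.

Held against that rule, this pair's difference changes by 0.8 kcal/mol, within the rule's 1.2 kcal/mol; the call is too close at B3LYP/def2-SVP; at B3LYP-D3(BJ)/def2-SVP the lower reaction energy belongs to the cyclobutyl member.

How often such an estimate holds was counted on some computed cases of the class; for further cases it may hold less often.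

Oxidised sulfur needs a larger basis than def2-SVP. The reaction energies are better taken from ωB97M-V/def2-TZVP, which on the same geometries gives -36.9 kcal/mol for the cyclopropyl member and -37.9 kcal/mol for the cyclobutyl member.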